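Question: for the fragmentation `C=C[C:1](N)([OH:9])[CH:6](C)[C:5](O)=[O:8]>>C=C[C:1](N)=[O:9].C[CH:6]=[C:5](O)[OH:8]`, how high is the barrier, how long are the breaking bonds at the saddle point, and where along the path does the transition state lie?

The forecaster pictured a six-membered cyclic arrangement on seeing the structures. It reasoned that the hydroxyl hydrogen would migrate from one oxygen to the other while the carbon-carbon bond gives way. The structures as drawn set the frame. In `C=C[C:1](N)([OH:9])[CH:6](C)[C:5](O)=[O:8]` the carbon C1 bears a vinyl group, an amino group and the hydroxyl group O9-H9, and it is joined to C6, which carries a methyl group and the carboxylic acid carbon C5. The products are the amide `C=C[C:1](N)=[O:9]` and the enediol `C[CH:6]=[C:5](O)[OH:8]`. O8-H9 forms, H9-O9 breaks, and C6-C1 breaks. In the drawn structures C1-O9 rises to a double bond, C5-C6 rises to a double bond, and C5-O8 drops to a single bond.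

On the barrier, the forecaster argued from both fragments. It reasoned that the new carbonyl group at C1 would be an amide carbonyl supported by the nitrogen lone pair, so that the barrier should sit below that of a plain carbon-carbon cleavage of this type. The forecaster thought that the enediol would be a costly tautomer of the acid, and it expected this to push the barrier back up. The forecaster assumed that hydrogen transfers coupled to carbon-carbon cleavage are demanding, and it expected the amide-forming push to place this one toward the gentler end of their range. On geometry, the forecaster expected C6-C1 to be stretched but still intact at the saddle point. It expected H9-O9 to be elongated, with the hydrogen partway toward O8. The forecaster judged that cleavage and hydrogen transfer would each be about midway, so it guessed a central transition state.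

Now the calculation, beginning with geometry. The reacting atoms form a ring of six atoms at the saddle point, and the path has a single stage. The carbon-carbon bond starts with C6-C1 measuring 1.59 Å at the reactant end of the path, and the optimised saddle point has C6-C1 measuring 2.37 Å at the transition state. For this bond, the forecast of 2.15 Å for C6-C1 was 0.22 Å too short. The hydroxyl bond comes next: the minimum shows H9-O9 measuring 0.97 Å at the reactant end of the path, and the saddle point shows H9-O9 measuring 1.11 Å at the transition state. The forecast of 1.25 Å for H9-O9 was 0.14 Å too long, which counts as a hit. On the other side of the hydrogen, O8-H9 at the transition state, 1.32 Å, is longer than H9-O9, 1.11 Å, and the path closes with O8-H9 measuring 1.00 Å at the product end of the path.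

How far has each bond come? A word on definitions: the charges are IAO charges and the bond orders are of Wiberg's kind, in the IAO basis, at B3LYP-D3(BJ)/def2-SVP. By that count C6-C1 has made 71% of its change in bond order at the transition state, while H9-O9 has made 40% of its change in bond order and O8-H9 has made 39% of its change in bond order. The cleavage is thus further along than the forecaster's guess of about midway, and ahead of the hydrogen transfer. For the two bonds to hydrogen, along the path H9-O9 and O8-H9 change together. The bonds that only change order show a C1-O9 bond order of 1.26 at the transition state, a C5-C6 bond order of 1.37 and a C5-O8 bond order of 1.35. The charges at the two ends of the cleaving bond can be followed as well: C6 goes from a charge of -0.18 e on C6 at the reactant end of the path to a charge of -0.28 e on C6 at the transition state, and C1 goes from a charge of 0.33 e on C1 at the reactant end of the path to a charge of 0.41 e on C1 at the transition state. Over the whole set, on average the three forming and breaking bonds stand at 50% of their change in bond order, and the calculation assigns a synchronicity of 0.79 at the transition state. Regarding the position along the path, the blind forecast that the transition state would be central holds: the transition state is central.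

The energies remain. Their convention: barriers are counted from the minimum at the reactant end of the path; unless something else is named they are given in electronic energy, in the gas phase, at ωB97M-V/def2-TZVP//B3LYP-D3(BJ)/def2-SVP. The step ends with a 7.5 kcal/mol reaction energy in electronic energy between the minima at the two ends of the path at ωB97M-V/def2-TZVP//B3LYP-D3(BJ)/def2-SVP in the gas phase. The geometry level itself yields a barrier of 19.4 kcal/mol in electronic energy above the minimum at the reactant end of the path at B3LYP-D3(BJ)/def2-SVP in the gas phase. A second functional brings a barrier of 25.9 kcal/mol in electronic energy above the minimum at the reactant end of the path at M06-2X/def2-TZVP//B3LYP-D3(BJ)/def2-SVP in the gas phase. The reference value is a barrier of 28.4 kcal/mol in electronic energy above the minimum at the reactant end of the path at ωB97M-V/def2-TZVP//B3LYP-D3(BJ)/def2-SVP in the gas phase. Against that number, the blind forecast of 32.0 kcal/mol for the barrier in electronic energy above the minimum at the reactant end of the path at ωB97M-V/def2-TZVP//B3LYP-D3(BJ)/def2-SVP in the gas phase was 3.6 kcal/mol too high.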